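`CC(=O)[C:6]#[N+:1][O-:8].C[C:2]#[C:7]C(F)F`

The acetyl group sits on C6 of `CC(=O)[C:6]#[N+:1][O-:8]`, and C6 is joined to N1, which carries O8. In `C[C:2]#[C:7]C(F)F` a methyl group sits on C2 and a difluoromethyl group sits on C7. The step as drawn is `CC(=O)[C:6]#[N+:1][O-:8].C[C:2]#[C:7]C(F)F>>CC(=O)[c:6]1[n:1][o:8][c:7](C(F)F)[c:2]1C`.

The step drawn here, read from left to right, is a 1,3-dipolar cycloaddition of a nitrile oxide to an alkyne.

Two bonds form, C6-C2 and O8-C7. The product `CC(=O)c1noc(C(F)F)c1C` has a ring of five atoms.

How hard should this be? The forecaster reasoned that the acetyl group would pull charge toward itself and make C6 the more electrophilic end of the dipole. It reasoned that the methyl group would enrich C2 and that the difluoromethyl group would drain C7, which is probably backwards, since both groups tend to shift pi density from C2 toward C7. From that premise the forecaster concluded that C6 would bond to C2 on what it took to be an electronically matched path. The forecaster judged that an internal alkyne would be less reactive than a terminal one. It argued that a stiff pi system would have to distort toward the ring geometry. It assumed that the binding within the complex would add to the climb. The forecaster expected the step to release energy because two pi bonds would be traded for two sigma bonds.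

To put figures on all this, energies are given in electronic energy at ωB97M-V/def2-TZVP//B3LYP-D3(BJ)/def2-SVP in the gas phase, unless something else is named, and a barrier is counted from the complex of the two partners. The calculation gives a barrier in electronic energy above the complex of the two partners at ωB97M-V/def2-TZVP//B3LYP-D3(BJ)/def2-SVP in the gas phase that comes to 20.2 kcal/mol. The blind forecast of 14.0 kcal/mol for the barrier in electronic energy above the complex of the two partners at ωB97M-V/def2-TZVP//B3LYP-D3(BJ)/def2-SVP in the gas phase came out 6.2 kcal/mol too low.

That figure is one of several for the same saddle point. Zero-point energy comes in next, and the step then shows a barrier in electronic energy with zero-point energy above the complex of the two partners at ωB97M-V/def2-TZVP//B3LYP-D3(BJ)/def2-SVP in the gas phase that comes to 20.1 kcal/mol. The enthalpy of activation is the heat content of the saddle point minus that of the starting complex, with vibrations and thermal motion counted in. Here the step has a barrier in enthalpy above the complex of the two partners at ωB97M-V/def2-TZVP//B3LYP-D3(BJ)/def2-SVP in the gas phase that comes to 19.2 kcal/mol. Free energy then brings a barrier in free energy (harmonic, 1 atm) above the complex of the two partners at ωB97M-V/def2-TZVP//B3LYP-D3(BJ)/def2-SVP in the gas phase that comes to 22.2 kcal/mol. The other standard state gives a barrier in free energy (harmonic, 1 M) above the complex of the two partners at ωB97M-V/def2-TZVP//B3LYP-D3(BJ)/def2-SVP in the gas phase that comes to 22.2 kcal/mol. With the low modes handled separately, the step has a barrier in free energy (low modes after Grimme, 1 atm) above the complex of the two partners at ωB97M-V/def2-TZVP//B3LYP-D3(BJ)/def2-SVP in the gas phase that comes to 21.3 kcal/mol. The last entry in this line is a barrier in free energy (low modes after Grimme, 1 M) above the complex of the two partners at ωB97M-V/def2-TZVP//B3LYP-D3(BJ)/def2-SVP in the gas phase that comes to 21.3 kcal/mol.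

Now the structures stay put and the method changes. With the saddle point and the minima on both sides kept as optimised at B3LYP-D3(BJ)/def2-SVP, the barrier in electronic energy above the complex of the two partners in the gas phase comes to 18.7 kcal/mol at B3LYP-D3(BJ)/def2-SVP, 17.7 kcal/mol at B3LYP/6-31G(d), 21.6 kcal/mol at ωB97X-D/def2-TZVP and 20.2 kcal/mol at ωB97M-V/def2-TZVP. Set against the level of the geometries, going from B3LYP-D3(BJ)/def2-SVP to B3LYP/6-31G(d)//B3LYP-D3(BJ)/def2-SVP, in electronic energy in the gas phase, moves the barrier, counted from the complex of the two partners, by 1.0 kcal/mol, which counts as about the same. In the second comparison, going from B3LYP-D3(BJ)/def2-SVP to ωB97X-D/def2-TZVP//B3LYP-D3(BJ)/def2-SVP, in electronic energy in the gas phase, raises the barrier, counted from the complex of the two partners, by 2.9 kcal/mol.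

Solvent comes last. Going from the gas phase to a conductor-like polarizable continuum model of acetonitrile at B3LYP-D3(BJ)/def2-SVP, in electronic energy, moves the barrier, counted from the complex of the two partners, by 0.7 kcal/mol, which counts as about the same. With the second model of that solvent, going from the gas phase to the SMD (solvation model based on density) continuum model of acetonitrile at B3LYP-D3(BJ)/def2-SVP, in electronic energy, moves the barrier, counted from the complex of the two partners, by 0.5 kcal/mol, which counts as about the same. Turning to the other solvent, going from the gas phase to a conductor-like polarizable continuum model of toluene at B3LYP-D3(BJ)/def2-SVP, in electronic energy, moves the barrier, counted from the complex of the two partners, by 0.4 kcal/mol, which counts as about the same. For its second model, going from the gas phase to the SMD (solvation model based on density) continuum model of toluene at B3LYP-D3(BJ)/def2-SVP, in electronic energy, moves the barrier, counted from the complex of the two partners, by 0.2 kcal/mol, which counts as about the same.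

That leaves the question of where the step leads. The geometry's own level shows a reaction energy of -73.0 kcal/mol in electronic energy between the minima at the two ends of the path at B3LYP-D3(BJ)/def2-SVP in the gas phase. The path ends with a reaction energy of -79.3 kcal/mol in electronic energy between the minima at the two ends of the path at ωB97M-V/def2-TZVP//B3LYP-D3(BJ)/def2-SVP in the gas phase. The blind forecast of -62.0 kcal/mol for the reaction energy in electronic energy between the minima at the two ends of the path at ωB97M-V/def2-TZVP//B3LYP-D3(BJ)/def2-SVP in the gas phase came out 17.3 kcal/mol too high.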